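Put yourself in the forecaster's chair for this case. What could it see? The structures, the bonds that change, the level and the medium. What could it not see? Any number from the calculation. Here is the reaction it was handed: `n1c(C(=O)N=C(N)N)c(N)nc([c:5]1[Cl:9])NC1CCCCC1.C[NH:3]C>>n1[c:5](c(NC2CCCCC2)nc(N)c1C(=O)N=C(N)N)[NH+:3](C)C.[Cl-:9]`. The substrate carries a six-membered ring with two ring nitrogens. On that ring, C5 bears Cl9. In the product, C5 bears N3, N3 carries a positive charge, and Cl9 stands alone as chloride. So C5-N3 forms and C5-Cl9 breaks. What happens here is an attack of a neutral amine on a heteroaryl carbon that carries chlorine.

Now follow the forecaster's thinking. It reasoned that the step must separate charge in the gas phase. It expected that separation to be costly, with only the attraction of the developing ion pair to offset it. And the ring? The forecaster judged that the ring nitrogens would help C5 accept the attack. It thought the acylguanidine group would help only modestly. It also expected the primary amino group and the cyclohexylamino group to donate into the ring, and it concluded that C5 would be considerably less electrophilic than in a simple chloropyrazine. What about the attacking partner? The forecaster judged that dimethylamine would be a good nucleophile. It expected a weak contact from the hydrogen on N3 to the departing chloride to stabilise the transition state.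

The forecaster then turned to the geometry. It reasoned that the ring would hold negative charge poorly. It expected C5-N3 to be well formed at the transition state. It also expected C5-Cl9 to be clearly stretched, with the hydrogen contact assisting the chloride's departure.

Now open the calculation. The origin of both geometries and energies is a neural network potential named OrbMol v2. As you read on, numbers mean gas-phase electronic energy, counted from the isolated molecules.

How high is the step? The calculation arrives at a barrier of 30.4 kcal/mol. The blind guess of 34.0 kcal/mol for the barrier turned out 3.6 kcal/mol too high. One initial conformer underlies the barrier.

Next, look at the saddle point itself. In what follows, Wiberg bond orders and charges were computed with GFN2-xTB. The structure there has a bond order of 0.44 for C5-N3 at the transition state and a bond order of 0.54 for C5-Cl9.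

Take the new bond. The optimised structures have C5-N3 of length 1.47 Å at the path's product end and C5-N3 at 1.86 Å in the transition state. The forecast of 1.75 Å for C5-N3 was 0.11 Å too short.

And the bond that breaks? Here you find C5-Cl9 of length 1.75 Å at the path's start and C5-Cl9 at 2.10 Å at the saddle point. The guess of 2.20 Å for C5-Cl9 was 0.10 Å too long. The potential was trained to match ωB97M-V/def2-TZVPD. The energy of the saddle point was lowered by three tenths of a kcal/mol, a shift fitted to DFT on steps of this kind.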